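How do I get from this drawing of two molecules to the height of the barrier between them?

Let us take it slowly, and begin with the drawing itself: `C[N+:3](=[CH2:8])[N-:1]C(=O)C(F)(F)F.Fc1ccccc1[C:2]#[CH:4]>>C[N:3]1[CH2:8][C:2](c2ccccc2F)=[CH:4][N:1]1C(=O)C(F)(F)F`

The numbers on the atoms are labels, and every atom keeps its label across the arrow. Start with the left-hand partner. N3 carries a methyl group and a formal positive charge, and a double bond joins it to C8, a methylene end. N1 stands next to N3 and carries the formal negative charge. On its other side sits a carbonyl group, and the carbonyl carbon bears a trifluoromethyl group.

Now the right-hand partner. A triple bond joins C2 and C4. C4 is the terminal carbon and carries one hydrogen. C2 carries a phenyl ring with a fluorine in the ortho position.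

Compare the two sides of the arrow, atom by atom. On the right, the formal charges are gone from N3 and N1. The methyl group is still on N3, the carbonyl group is still on N1, and the ring is still on C2. Two bonds form: C8-C2 and N1-C4. They link the two outer atoms of the chain C8, N3, N1 to the two alkyne carbons. C8-N3, drawn double on the left, drops to a single bond. C2-C4 is drawn triple on the left and double on the right. The product holds a five-membered ring. Its members, in turn, are N3, C8, C2, C4 and N1.

The step drawn here, read from left to right, is a 1,3-dipolar cycloaddition of an azomethine imine to an alkyne.

To walk along the path, you need two conventions. For the energies: energies are given in electronic energy at B3LYP-D3(BJ)/def2-SVP in the gas phase and a barrier is counted from the complex of the two partners, unless something else is named. For the bonds: the bond orders are of Wiberg's kind, in the IAO basis and the charges are IAO charges.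

Now watch C8 and C2, and also N1 and C4. In the calculation, the point at 3% of the stretch of the path in which the bonds change has an electronic energy at B3LYP-D3(BJ)/def2-SVP in the gas phase of 6.4 kcal/mol above the complex of the two partners, with 2.75 Å for C8-C2 (bond order 0.06), 2.53 Å for N1-C4 (0.07).

How high is the barrier for the step? The calculation gives a barrier of 11.9 kcal/mol above the complex of the two partners, in electronic energy at B3LYP-D3(BJ)/def2-SVP in the gas phase. Beside it stands a barrier of 14.9 kcal/mol above the complex of the two partners, in electronic energy at ωB97M-V/def2-TZVP//B3LYP-D3(BJ)/def2-SVP in the gas phase.

Where does the transition state lie? 38% of the stretch of the path in which the bonds change lies before the transition state. Early or late is judged here by the bond orders: on average the two forming bonds have come 28% of their way at the transition state (early under 40%, late over 60%), which makes it early; the place on the way, in per cent of the stretch, is a second measure. The path runs in one stage.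

Now look once more at C8 and C2, and at N1 and C4: the point at 50% of the stretch of the path in which the bonds change has an electronic energy at B3LYP-D3(BJ)/def2-SVP in the gas phase of 10.0 kcal/mol above the complex of the two partners, with 2.07 Å for C8-C2 (bond order 0.48), 2.09 Å for N1-C4 (0.44).

At 50% of that stretch the path is not yet at its end: the energy there lies 65.3 kcal/mol above the minimum at the product end of the path. For the step as a whole, the calculation finds a reaction energy of -55.3 kcal/mol between the minima at the two ends of the path, in electronic energy at B3LYP-D3(BJ)/def2-SVP in the gas phase.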